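Which bonds have to be made and broken in `C[C:9]#[CH:8].COc1ccc([S:7][OH:4])cc1>>COc1ccc([S@@:7]([C:9](C)=[CH2:8])=[O:4])cc1`, and what does each side of the step look like?

C8-H4 and C9-S7 have to be made, and O4-H4 has to be broken. As drawn, from left to right, this step is a syn addition of a sulfenic acid to an alkyne over five centres, giving the vinyl sulfoxide.

On the left stands the alkyne `[CH:8]#[C:9]C`, a chain of three carbons. C8 is its terminal carbon and carries one hydrogen, while C9 is the inner alkyne carbon and carries the methyl group. Beside it stands the sulfenic acid `COc1ccc([S:7][OH:4])cc1`. Its sulfur, S7, is bonded to a benzene ring and to O4, and O4 carries H4. The ring has a methoxy group para to the sulfur.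

On the right stands one molecule, the vinyl sulfoxide `[CH2:8]=[C:9](C)[S@@:7](=[O:4])c1ccc(OC)cc1`. H4 passes from O4 to C8, which then closes the chain as a methylene end with two hydrogens. On C9, S7 stands beside the methyl group. The C8-C9 link, a triple bond on the left, is drawn as a double bond on the right. S7 has three partners here: the ring, C9 and O4. The sulfur-oxygen link is drawn double, and S7 is drawn as a stereocentre with a defined configuration.

All energies are electronic energies in the gas phase; by reaction energy is meant the difference between the separate, relaxed molecules of the two sides; both levels are run on one set of geometries, from B3LYP-D3(BJ)/def2-SVP. From B3LYP-D3(BJ)/def2-SVP to ωB97M-V/def2-TZVP this step's reaction energy goes from -25.8 kcal/mol to -30.5 kcal/mol; the shift is -4.7 kcal/mol. Over 289 counted steps of this class, the median shift is -4.4 kcal/mol and eight of ten fall between -5.1 kcal/mol and -2.8 kcal/mol; this step, one of those counted, lies inside that span. Given a further step of the class, its reaction energy at B3LYP-D3(BJ)/def2-SVP less 4.4 kcal/mol stands for the one at ωB97M-V/def2-TZVP; the margin is 1.6 kcal/mol (how far the span above reaches from its median); the margin tells how well the one level can stand in for the other in this class, not how accurate either is. This step by the rule: -25.8 kcal/mol less 4.4 kcal/mol comes to -30.2 kcal/mol; the value computed at ωB97M-V/def2-TZVP is -30.5 kcal/mol; the difference, 0.3 kcal/mol, is inside the margin.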